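Look at the two structures the way the forecaster did. The forecaster thought of a shift of the vinyl group from one ring carbon to its neighbour, with the ring opening in the same step. What do the drawings themselves show you? The reactant is `[H]/N=[C:5]1\[CH2:8][C@:7]1(O)[CH:3]=C`, a ring of three carbons, C5, C8 and C7. C5 carries the exocyclic imine nitrogen. C7 carries the hydroxyl group and the vinyl group, whose inner carbon is C3. The product is `[H]/N=[C:5](/[CH:3]=C)[C:7](O)=[CH2:8]`, an open chain. Set the two side by side and you can name the changes: C7-C3 breaks, C5-C8 breaks, C5-C3 forms, and C7-C8 rises to a double bond. The reacting atoms C3, C5, C7 and C8 form a ring of four atoms at the transition state.

How did the forecaster get from there to numbers? The forecaster reasoned that the imine carbon should accept the migrating group. It reasoned that the hydroxyl group would support C7 as the vinyl group leaves. The forecaster pictured the vinyl group bridging the two carbons at the transition state. It thought that two partly broken sigma bonds at once would be costly, and that is where its guess for the barrier came from. The forecaster pictured the new bond to C3 as still long at the transition state. It pictured the ring bond between C5 and C8 as stretched but not broken there. The forecaster judged that bond formation and the second cleavage would each be about midstage, so it expected a central transition state.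

Now the calculation, and geometry comes before energy. The saddle point shows C7-C3 at 1.80 Å and C5-C8 at 2.48 Å and C5-C3 at 1.93 Å at the transition state. Which of the two breaking bonds is the longer one? On that point, C5-C8 at the transition state, 2.48 Å, is longer than C7-C3, 1.80 Å.

Lengths are one measure; bond orders are another. A word on definitions: bond orders are Wiberg bond orders in the IAO basis and charges are IAO charges, at B3LYP-D3(BJ)/def2-SVP on the data set's geometries. At the saddle point the calculation gives C7-C3 with a bond order of 0.53 at the transition state and C5-C8 with a bond order of 0.26. The new bond appears as C5-C3 with a bond order of 0.41, and the ring bond that remains as C7-C8 with a bond order of 1.25. How far has each bond come? For the two breaking bonds, C7-C3 stands at 48% of its change in bond order, and C5-C8 stands at 74% of its change in bond order. For the forming bond, C5-C3 stands at 39% of its change in bond order. Over all of them, on average the three forming and breaking bonds stand at 54% of their change in bond order.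

Where does the charge sit? The calculation gives a charge of -0.56 e on C8 and a charge of 0.25 e on C7.

Now you need energies, and a convention for them: unless something else is named, an energy here is an electronic energy at B3LYP-D3/TZVP in the gas phase, and a barrier is counted from the reactant as the data set optimised it on its own. The RGD1 data set gives the energies, at B3LYP-D3/TZVP; ours, on the set's geometries, are the bond orders and charges, at B3LYP-D3(BJ)/def2-SVP; the set assigned the saddle point to this reaction with a trained classifier, and it reports no path followed from it at a DFT level. The data set lists this step in the opposite direction: the side told here as the reactant is the one that it lists as the product, and the barrier told here is counted from the data set's own energies of the saddle point and of that side.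

How high is the climb? The calculation gives a barrier in electronic energy at B3LYP-D3/TZVP in the gas phase (above the reactant as the data set optimised it on its own) that comes to 73.7 kcal/mol. For the balance between the two sides it gives a reaction energy in electronic energy at B3LYP-D3/TZVP in the gas phase (between the molecules of the two sides, each as the data set optimised it on its own) that comes to -24.8 kcal/mol. For the way back it gives a reverse barrier in electronic energy at B3LYP-D3/TZVP in the gas phase (above the product as the data set optimised it on its own) that comes to 98.5 kcal/mol.

That leaves the verdicts, item by item. On the ring bond that opens: the blind forecast of 1.95 Å for C5-C8 at the transition state was 0.53 Å too short. On the new bond: the forecast of 2.15 Å for C5-C3 was 0.22 Å too long. On the position of the saddle point: the blind forecast that the transition state would be central holds: the saddle point is central. On the barrier: the blind forecast of 34.0 kcal/mol for the barrier in electronic energy at B3LYP-D3/TZVP in the gas phase (above the reactant as the data set optimised it on its own) was 39.7 kcal/mol too low.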